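`C1CC1[C@@H:6]1[CH:8]=[CH:7][CH2:2][N:5]=[N:9]1>>C1CC1/[CH:6]=[CH:8]/[CH:7]=[CH2:2].[N:9]#[N:5]`

`c1cc([C@H:6]2[CH:8]=[CH:7][CH2:2][N:5]=[N:9]2)co1>>c1cc(/[CH:6]=[CH:8]/[CH:7]=[CH2:2])co1.[N:9]#[N:5]`

The two reactions shown share their class: either one, taken from left to right as drawn, is a retro-Diels-Alder loss of dinitrogen from a 3,6-dihydropyridazine to a diene.

A single group separates the two structures: C6 bears a cyclopropyl group in the cyclopropyl member and a 3-furyl group in the 3-furyl member. The left-hand side of each reaction holds one molecule with a ring of six atoms. That ring runs through C6, C8, C7, C2, N5 and N9, with one double bond between C8 and C7 and another between N5 and N9. The right-hand side of each reaction holds two molecules: an open-chain diene running C2, C7, C8, C6, and dinitrogen, made up of N5 and N9. The bond changes are the same in both members. C6-N9 breaks, and C2-N5 breaks. C6-C8 rises to a double bond, C7-C2 rises to a double bond, C8-C7 drops to a single bond, and N5-N9 rises to a triple bond. The changed group sits directly on an atom whose bonds change. On the left-hand side, C6 carries it beside the bonds to N9 and C8; on the right-hand side, C6 carries it at one end of the diene. C2, the methylene end of that diene, lies three bonds from C6 along the chain.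

Neither the kind of energy nor the medium changes: each number is an electronic reaction energy in the gas phase; which member has the lower, that is the more negative, reaction energy is said only for differences above 1.0 kcal/mol; structures are not part of the comparison: reactants and products are those optimised at B3LYP-D3(BJ)/def2-SVP for both levels; both reaction energies are defined alike: the difference between the separate, relaxed molecules of the two sides, with the left-hand side subtracted. The cyclopropyl member's reaction energy at B3LYP-D3(BJ)/def2-SVP amounts to -35.0 kcal/mol, the 3-furyl member's to -39.1 kcal/mol; the two differ by 4.1 kcal/mol, with the 3-furyl member the lower. At ωB97M-V/def2-TZVP the cyclopropyl member shows a reaction energy of -38.4 kcal/mol, the 3-furyl member one of -42.2 kcal/mol: the 3-furyl member is lower in reaction energy by 3.8 kcal/mol. Run the 3-furyl member's reaction forwards and the cyclopropyl member's backwards, on paper: the energy of that exchange is the 3-furyl member's reaction energy less the cyclopropyl member's. On going from B3LYP-D3(BJ)/def2-SVP to ωB97M-V/def2-TZVP the reaction energy of the cyclopropyl member shifts by -3.4 kcal/mol, the one of the 3-furyl member by -3.1 kcal/mol; with its sign, the difference is -4.1 kcal/mol before and -3.8 kcal/mol after the change, 0.3 kcal/mol apart. For this class the count runs over 315 pairs, which draw on 253 reactions: a reaction energy shifts by 4.5 kcal/mol in the median, a difference by 0.5 kcal/mol (sizes only); eight in ten differences change by 1.2 kcal/mol at most; a lower member can be named at B3LYP-D3(BJ)/def2-SVP in 240 pairs: at ωB97M-V/def2-TZVP the same member is lower in 201, the other in none, and the call is too close in 39; the pairs counted for the class include this pair. For a pair of the class that was not counted, the difference at B3LYP-D3(BJ)/def2-SVP serves as the estimate at ωB97M-V/def2-TZVP, to within 1.2 kcal/mol eight times out of ten; in 201 of the 240 ranked pairs the lower member stays the same; a difference changes by 0.5 kcal/mol in the median, a reaction energy on its own shifts by 4.5 kcal/mol: at least twice as much; whether either level is right in itself, these counts do not say. In this pair the difference changes by 0.3 kcal/mol, within the rule's 1.2 kcal/mol; at B3LYP-D3(BJ)/def2-SVP as at ωB97M-V/def2-TZVP, the lower reaction energy belongs to the 3-furyl member.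

How often such an estimate holds was counted on some computed cases of the class; for further cases it may hold less often.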